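Let us begin with what the forecaster had on the board and what it lacked. It had the two drawings, `N[N:1]([CH:3]=O)C[C:4](=[O:5])O` going to `NN1C[C@@]1(O)OC=O`, the list of bonds that change, and the method to be used. It had no energy, no length and no bond order from the calculation.

We can read the drawings ourselves. N1 carries an amino group, the formyl carbon C3, and a methylene group that leads on to the acid carbon C4. O5 is the carbonyl oxygen of that acid. In the product N1, the methylene carbon and C4 make a three-membered ring. C4 now bears a hydroxyl group and O5, and O5 bears the formyl group. So N1-C4 forms, C3-O5 forms, N1-C3 breaks, and C4-O5 drops to a single bond. The reacting atoms N1, C3, O5 and C4 close a ring of four atoms at the saddle point.

How did the forecaster reason from there? The forecaster reasoned that cutting the amide link would cost the conjugation of the nitrogen lone pair with the formyl group. It thought the acid would give up its own conjugation as C4 becomes tetrahedral. The forecaster judged that the small ring in the product would be costly, and that the four-centre arrangement would force poor overlap. To the forecaster the terminal amino group should offer no help to the breaking bond. With a destabilised product and several bonds moving at once, it expected a very high barrier. The forecaster concluded that the saddle point should lie late, with the breaking bond expected to be well stretched and the ring-closing bond expected to be somewhat shorter than that.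

Now we turn to the geometry, bond by bond. We start with the ring closure, where the optimised saddle point has N1-C4 measuring 1.56 Å at the transition state, on its way to N1-C4 measuring 1.46 Å at the product end of the path. The blind forecast of 1.95 Å for N1-C4 at the transition state is 0.39 Å longer than the calculated value. Next is the amide bond, and here we go from N1-C3 measuring 1.37 Å at the reactant end of the path to N1-C3 measuring 1.69 Å at the transition state. On that distance, the forecast of 2.05 Å for N1-C3 is 0.36 Å longer than the calculated value. The new link between formyl carbon and oxygen completes the set, with C3-O5 measuring 1.66 Å.

Lengths alone do not tell us how far each bond has come, so we need a second yardstick. A word on definitions: by bond order is meant the Wiberg bond order in the IAO basis, by charge the IAO charge, at B3LYP-D3(BJ)/def2-SVP. On that scale, N1-C4 stands at 74% of its change in bond order at the transition state, while N1-C3 stands at 51% of its change in bond order. For the formyl transfer to oxygen, C3-O5 stands at 54% of its change in bond order. Over the whole set, the three forming and breaking bonds have made 60% of their change in bond order on average. Where does that put the saddle point on the path? The blind forecast that the transition state would be late does not hold: the transition state is central.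

That leaves the height of the climb. We fix the convention once: energies are given in electronic energy at ωB97M-V/def2-TZVP//B3LYP-D3(BJ)/def2-SVP in the gas phase, unless something else is named, and a barrier is counted from the minimum at the reactant end of the path. The product side comes with a reaction energy of 42.1 kcal/mol in electronic energy between the minima at the two ends of the path at ωB97M-V/def2-TZVP//B3LYP-D3(BJ)/def2-SVP in the gas phase. For the climb itself the calculation gives a barrier of 72.5 kcal/mol in electronic energy above the minimum at the reactant end of the path at ωB97M-V/def2-TZVP//B3LYP-D3(BJ)/def2-SVP in the gas phase. The blind forecast of 58.0 kcal/mol for the barrier in electronic energy above the minimum at the reactant end of the path at ωB97M-V/def2-TZVP//B3LYP-D3(BJ)/def2-SVP in the gas phase lies 14.5 kcal/mol under the calculated value.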